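What actually happens, bond by bond, when this azide meets this alkyne?

Let us take it slowly and begin with the drawing, because the structures alone already tell us which atoms to watch: `N#CC[N:8]=[N+:6]=[N-:9].COc1cccc([C:7]#[C:1]C)c1>>COc1cccc(-[c:7]2[n:9][n:6][n:8](CC#N)[c:1]2C)c1`.

Start with the azide side. Its three nitrogens form a chain, N8, N6, N9. N6, in the middle, carries the formal positive charge, and N9, at the end of the chain, carries the formal negative charge. N8, at the other end, is bonded to a methylene group, and that methylene group bears the cyano group.

Now the alkyne side. C1 and C7 are the two carbons of the triple bond. C1 carries a methyl group. C7 carries a benzene ring, and that ring has a methoxy group in the meta position.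

Next, compare the two sides of the arrow. In the product, N8 is bonded to C1 and N9 is bonded to C7, so two bonds form, N8-C1 and N9-C7. The methyl group stays on C1, the benzene ring stays on C7, and the methylene group with its cyano group stays on N8. The product holds a five-membered ring of three nitrogens and two carbons.

As drawn, from left to right, this step is a 1,3-dipolar cycloaddition of an azide to an alkyne.

The path runs in one stage.

To walk along that path, we need two conventions. The level is B3LYP-D3(BJ)/def2-SVP in the gas phase, the energies are given in electronic energy and a barrier is counted from the complex of the two partners, unless something else is named. Bond orders are Wiberg bond orders in the IAO basis.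

Take N8-C1 and N9-C7, the two bonds we are after, and look at them near the start of the stretch. 3% of the way along the stretch of the path in which the bonds change, the electronic energy at B3LYP-D3(BJ)/def2-SVP in the gas phase lies 15.5 kcal/mol above the complex of the two partners; N8-C1 measures 2.48 Å (bond order 0.07), N9-C7 measures 2.52 Å (0.07).

Now we can turn to the saddle point itself. Where does the transition state lie? The transition state lies at 28% of the stretch of the path in which the bonds change.

How high is it? The calculation gives a 20.5 kcal/mol barrier above the complex of the two partners, in electronic energy at B3LYP-D3(BJ)/def2-SVP in the gas phase. Beside it stands a 24.4 kcal/mol barrier above the complex of the two partners, in electronic energy at ωB97M-V/def2-TZVP//B3LYP-D3(BJ)/def2-SVP in the gas phase.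

And how far have the two forming bonds got at that point? The two forming bonds have made 21% of their change in bond order at the transition state, on average: by that measure (under 40% early, over 60% late) it is early; where it lies on the way, in per cent of the stretch, is another measure.

Look again at N8-C1 and N9-C7, the two bonds that close the ring. 97% of the way along the stretch of the path in which the bonds change, the electronic energy at B3LYP-D3(BJ)/def2-SVP in the gas phase lies 46.6 kcal/mol below the complex of the two partners; N8-C1 measures 1.47 Å (bond order 1.14), N9-C7 measures 1.43 Å (1.21).

The path goes on beyond the point at 97% of that stretch: the energy there is still 21.1 kcal/mol above the minimum at the product end of the path. This step has a reaction energy of -67.7 kcal/mol between the minima at the two ends of the path, in electronic energy at B3LYP-D3(BJ)/def2-SVP in the gas phase.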